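`C[C:9](C)=[S+:8][O-:5].C1CC1[C:6]#[CH:7]`

Two methyl groups sit on C9 of the sulfine, and a cyclopropyl group sits on C6 of the alkyne, whose other end, C7, bears one hydrogen: `C[C:9](C)=[S+:8][O-:5].C1CC1[C:6]#[CH:7]>>C[C:9]1(C)[S:8][O:5][C:6](C2CC2)=[CH:7]1`. The step drawn here, read from left to right, is a 1,3-dipolar cycloaddition of a sulfine (a thiocarbonyl oxide) to an alkyne. In `C[C:9](C)=[S+:8][O-:5]`, C9 is drawn doubly bonded to S8, and S8 singly bonded to O5; S8 carries a formal positive charge and O5 a formal negative charge. The reacting ends of this molecule are C9 and O5, with S8 between them. In `[CH:7]#[C:6]C1CC1`, C6 and C7 are joined by a triple bond. Two bonds form: C9-C7 forms between the carbon bearing the methyl groups and the carbon bearing the hydrogen, and O5-C6 forms between the oxygen and the carbon bearing the cyclopropyl group. C9-S8 drops to a single bond, and C7-C6 drops to a double bond. The product `C[C:9]1(C)[CH:7]=[C:6](C2CC2)[O:5][S:8]1` holds a ring of five atoms, C9, S8, O5, C6 and C7, and its drawing carries no formal charge. One level serves throughout, B3LYP-D3(BJ)/def2-SVP, and the energies are electronic; a barrier is counted from the separated molecules; nothing was optimised in a solvent model: the gas-phase geometries are kept, and the energy in such a model is computed on them as they are. For this step a barrier of 14.4 kcal/mol in the gas phase stands beside one of 17.4 kcal/mol in a conductor-like polarizable continuum model of acetonitrile: a change of +3.0 kcal/mol. Among the steps counted for the class, 695 in all, a median shift of +3.1 kcal/mol is found, and a span of +1.5 kcal/mol to +4.2 kcal/mol for eight of ten; this step is one of the counted; it lies within that span. With a further step of the class in view, the class's rule gives that step's barrier in the conductor-like model of acetonitrile as the one in the gas phase plus 3.1 kcal/mol, plus or minus 1.6 kcal/mol, the span's greatest distance from the median; the margin is as wide as the shift scatters in the class and says nothing of a model's accuracy; more than half of the median shift is margin here (1.6 kcal/mol of 3.1 kcal/mol): the direction carries to a further step, the size much less so. This step's barrier by the rule is 14.4 kcal/mol plus 3.1 kcal/mol, which is 17.5 kcal/mol; the barrier computed in the conductor-like model of acetonitrile is 17.4 kcal/mol; the gap, 0.1 kcal/mol, lies inside the margin; the barrier in the gas phase, left as it is, lies 3.0 kcal/mol from the value computed in the conductor-like model of acetonitrile. The def2-SVP basis is too small for the bonds of oxidised sulfur. On the same geometries the more reliable ωB97M-V/def2-TZVP gives this step a gas-phase barrier of 23.8 kcal/mol.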